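`CC(=O)N(C)[C:7](/[CH:1]=[CH:5]\[CH:6]=[CH2:4])=[CH2:3]>>CC(=O)N(C)[C:7]1=[CH:1][CH:5]=[CH:6][CH2:4][CH2:3]1`

`OC[C:7](/[CH:1]=[CH:5]\[CH:6]=[CH2:4])=[CH2:3]>>OC[C:7]1=[CH:1][CH:5]=[CH:6][CH2:4][CH2:3]1`

One class holds both reactions shown: taken from left to right as drawn, either one is a 6 pi electrocyclic ring closure.

The acetyl(methyl)amino member and the hydroxymethyl member share the same six reacting carbons. On the left-hand side of each stands an open chain, its carbons in the order C3, C7, C1, C5, C6, C4, with a methylene end at C3 and another at C4, and with double bonds C7-C3, C5-C1 and C4-C6. On the right-hand side of each stands a closed ring. That ring has six members, all of them carbon.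

The right-hand side has one bond that the left-hand side lacks: C4-C3 forms, and this new bond joins the two methylene ends. C7-C3, C5-C1 and C4-C6 each drops to a single bond, and C1-C7 and C6-C5 each rises to a double bond.

The one group that changes sits on C7. In the acetyl(methyl)amino member, C7 carries a nitrogen that bears a methyl group and an acetyl group. In the hydroxymethyl member, C7 carries a carbon that bears a hydroxyl group. On both sides of both reactions the group stands directly on C7, an atom whose bonds change, and next to C3, one end of the new bond.

Either member's reaction energy is a difference between the reactant and the product, each at its lowest located minimum: right-hand side less left-hand side; which member has the lower, that is the more negative, reaction energy is said only for differences above 1.0 kcal/mol; what is compared throughout is the electronic reaction energy in the gas phase; the same structures, those optimised at B3LYP-D3(BJ)/def2-SVP, are used at both levels.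

At M06-2X/def2-TZVP the reaction energy of the acetyl(methyl)amino member is -19.1 kcal/mol and that of the hydroxymethyl member -21.3 kcal/mol; the two differ by 2.2 kcal/mol, with the hydroxymethyl member the lower.

At ωB97M-V/def2-TZVP the acetyl(methyl)amino member shows a reaction energy of -20.7 kcal/mol, the hydroxymethyl member one of -23.1 kcal/mol, so that the hydroxymethyl member lies 2.4 kcal/mol lower.

The hydroxymethyl member's reaction energy less the acetyl(methyl)amino member's equals the energy of an exchange on paper, in which the hydroxymethyl member's reaction runs forwards and the acetyl(methyl)amino member's backwards.

The acetyl(methyl)amino member's reaction energy shifts by -1.6 kcal/mol between M06-2X/def2-TZVP and ωB97M-V/def2-TZVP; the hydroxymethyl member's shifts by -1.8 kcal/mol: the difference goes from -2.2 kcal/mol to -2.4 kcal/mol, a change of 0.2 kcal/mol.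

From 88 reactions of this class 108 pairs were formed and counted: signs aside, the median is 1.6 kcal/mol for a reaction energy's shift and 0.3 kcal/mol for a difference's change, and 0.5 kcal/mol bounds the change in eight pairs out of ten; 57 pairs can be ranked at M06-2X/def2-TZVP, and at ωB97M-V/def2-TZVP the ranking is unchanged in 46, reversed in none and lost, as too close, in 11; this pair was itself counted.

If a further pair from the class is to be judged, no correction is applied: the difference at M06-2X/def2-TZVP is taken over at ωB97M-V/def2-TZVP, and eight times out of ten that misses by 0.5 kcal/mol or less; in 46 of the 57 ranked pairs the lower member stays the same; single reaction energies are shifted at least twice as much, 1.6 kcal/mol against 0.3 kcal/mol in the median; the 0.5 kcal/mol reflects how the differences scatter, not how accurate either level is.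

For this pair the rule is off by 0.2 kcal/mol, a miss within the 0.5 kcal/mol that covers eight pairs in ten; the hydroxymethyl member stays the lower member, at M06-2X/def2-TZVP and at ωB97M-V/def2-TZVP.

How often such an estimate holds was counted on some computed cases of the class; for further cases it may hold less often.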